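`C[C:7](N)=[O:2].CC=[CH2:9]`

The carbonyl carbon C7 of acetamide bears a methyl group and an amino group beside its double bond to O2, and C9 is the methylene end of propene, doubly bonded to a carbon that bears the methyl group, with H9 one of the two hydrogens on C9. The step as drawn is `C[C:7](N)=[O:2].CC=[CH2:9]>>C/C=[CH:9]\[C:7](C)(N)[OH:2]`. This step is classed by the bonds that change in it: a carbon-carbon bond forms, a hydrogen-oxygen bond forms, a carbon-hydrogen bond breaks and a carbon-oxygen double bond becomes a single bond; the other members are steps that start from two molecules, taken from a public data set and computed anew, that share this pattern. For the class it counts which bonds change and which of them share an atom, nothing else in the molecules; no member has more than 10 non-hydrogen atoms. O2 carries no hydrogen in the amide, and H9 stands on an alkene carbon in propene. Two bonds form: C7-C9 joins the carbonyl carbon to the methylene end of propene, and O2-H9 joins the carbonyl oxygen to the hydrogen from that end. In the same step C9-H9 breaks and C7-O2 drops to a single bond. At the saddle point the reacting atoms form a ring of four atoms, running C7, O2, H9, C9. In the product C7 is a saturated carbon bearing four different groups: methyl, amino, hydroxyl and the propenyl chain attached through C9. O2 is a hydroxyl oxygen bearing the former H9, and C9 bears C7 and one hydrogen, with C7 and the methyl group at the other end of the double bond cis as drawn. Both barriers count from the separated molecules, at B3LYP-D3(BJ)/def2-SVP in the gas phase, with geometries and harmonic frequencies of that level; in this class two molecules meet at the saddle point. The zero-point energy is the vibrational energy left at absolute zero; the saddle point's share less the starting point's is added to the electronic barrier. This step's barrier: 71.4 kcal/mol in electronic energy, 69.7 kcal/mol with zero-point energy; the correction is -1.7 kcal/mol. Four in five of 86 counted steps of the class show a correction from -2.9 kcal/mol to -1.0 kcal/mol, median -2.0 kcal/mol; this step's correction lies inside that range. An estimate for a further step of the class: its electronic barrier with 2.0 kcal/mol taken off, give or take 1.0 kcal/mol; at least four counted steps in five bear that out. Tried on this step: 71.4 kcal/mol with 2.0 kcal/mol taken off comes to 69.4 kcal/mol; the calculation gives 69.7 kcal/mol: 0.3 kcal/mol off, inside the margin.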